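Start with the drawing and the groups around the atoms that will react. On the left stands `C/[N+:3]([O-:1])=[CH:6]/c1cccc(C#N)c1`. N3 carries a methyl group and the positive charge, and O1, bonded to N3, carries the negative charge. C6, joined to N3 by a double bond, holds one hydrogen and a benzene ring, and that ring bears a cyano group at the meta position. Its partner is `C[C:5]#[CH:8]`. C8 is the end carbon of the triple bond and holds a hydrogen, while C5 carries a methyl group. The whole step as drawn is `C/[N+:3]([O-:1])=[CH:6]/c1cccc(C#N)c1.C[C:5]#[CH:8]>>C[N:3]1[O:1][C:5](C)=[CH:8][C@H:6]1c1cccc(C#N)c1`.

The step drawn here, read from left to right, is a 1,3-dipolar cycloaddition of a nitrone to an alkyne.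

Two bonds form: C6-C8 and O1-C5. So O1 goes to the alkyne carbon with the methyl group, and C6 goes to the alkyne carbon with the hydrogen. The drawn product is `C[C:5]1=[CH:8][C@@H:6](c2cccc(C#N)c2)[N:3](C)[O:1]1`, a ring of five atoms. Going round that ring, one meets N3, O1, C5, C8 and C6. C6-N3 drops to a single bond. The triple bond C8-C5 appears in the ring as a double bond. The formal charges on N3 and O1 are gone from the drawing, and C6 is now a stereocentre. The benzene ring and its cyano group look the same on both sides of the arrow, and so do the two methyl groups.

Now to the path itself, with two terms to fix. Unless something else is named, an energy here is an electronic energy at B3LYP-D3(BJ)/def2-SVP in the gas phase and a barrier is counted from the complex of the two partners, and bond orders are Wiberg bond orders in the IAO basis and charges are IAO charges.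

The atoms to watch are C6 and C8 on one side, O1 and C5 on the other. In the calculation, 24% of the way along the stretch of the path in which the bonds change, the electronic energy at B3LYP-D3(BJ)/def2-SVP in the gas phase lies 16.3 kcal/mol above the complex of the two partners; C6-C8 measures 2.36 Å (bond order 0.17), O1-C5 measures 2.27 Å (0.16).

Where does the transition state lie? The transition state is reached at 40% of the stretch of the path in which the bonds change.

How high is that top? The calculation gives a 19.2 kcal/mol barrier above the complex of the two partners, in electronic energy at B3LYP-D3(BJ)/def2-SVP in the gas phase. Beside it stands a 21.2 kcal/mol barrier above the complex of the two partners, in electronic energy at ωB97M-V/def2-TZVP//B3LYP-D3(BJ)/def2-SVP in the gas phase.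

How far have the two forming bonds come at that top? At the transition state the two forming bonds stand, on average, at 32% of their change in bond order; under 40% counts as early and over 60% as late, so it is early; the per cent of the stretch measures something else, the place on the way.

As for the course of the path, the path runs in one stage.

Back to the same four atoms, C6 and C8, O1 and C5. Then, on the computed path, 98% of the way along the stretch of the path in which the bonds change, the electronic energy at B3LYP-D3(BJ)/def2-SVP in the gas phase lies 28.7 kcal/mol below the complex of the two partners; C6-C8 measures 1.57 Å (bond order 0.95), O1-C5 measures 1.45 Å (0.97).

From the point at 98% of that stretch the energy has 8.1 kcal/mol yet to fall to the minimum at the product end of the path. The step has a reaction energy that comes to -36.8 kcal/mol between the minima at the two ends of the path, in electronic energy at B3LYP-D3(BJ)/def2-SVP in the gas phase.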